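`C/[C:7]([C:5](O)=[O:9])=[C:6](/C)N`

Student: If a paper quotes a barrier for this ring closure, how far does that number depend on the level at which it was obtained?

Tutor: Start with the ring in which the bonds change. The reacting atoms are C6, C7, C5 and O9, and at the saddle point they form a ring of four atoms. Now read the structures. The reactant is `C/[C:7]([C:5](O)=[O:9])=[C:6](/C)N`. In it C7 carries a methyl group and the acid carbon C5, and C5 carries a hydroxyl group and the carbonyl oxygen O9. C7 is joined by a double bond to C6, which bears a methyl group and an amino group. The product is `C[C:7]1=[C:5](O)[O:9][C:6]1(C)N`. Going from one drawing to the other, C6-O9 forms, and that is the only new bond. C7-C6 drops to a single bond. C5-C7 rises to a double bond. C5-O9 drops to a single bond. Nothing breaks outright, so the carbonyl oxygen simply reaches round to the carbon that holds the amino group and the double bonds change places.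

The saddle point and the minima on both sides of it were optimised at B3LYP-D3(BJ)/def2-SVP. Every other level named below is a single point on those same structures. As for the convention, energies are given in electronic energy at B3LYP-D3(BJ)/def2-SVP in the gas phase, unless something else is named, and a barrier is counted from the minimum at the reactant end of the path.

Three things are open. What does the dispersion term do to the barrier? What does each of the two other levels do to it? And how high does the barrier itself stand at each level?

Take the shifts one after another. On the dispersion term, at B3LYP-D3(BJ)/def2-SVP, in electronic energy, the D3(BJ) dispersion term moves the barrier, counted from the minimum at the reactant end of the path, by 0.7 kcal/mol, which counts as about the same. Next comes a different level with a different basis set: set against B3LYP-D3(BJ)/def2-SVP, M06-2X/def2-TZVP//B3LYP-D3(BJ)/def2-SVP moves the barrier, counted from the minimum at the reactant end of the path, by 0.1 kcal/mol, which counts as about the same, both in electronic energy in the gas phase. For the last level in the series, set against B3LYP-D3(BJ)/def2-SVP, ωB97M-V/def2-TZVP//B3LYP-D3(BJ)/def2-SVP lowers the barrier, counted from the minimum at the reactant end of the path, by 2.4 kcal/mol, both in electronic energy in the gas phase.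

Now the barriers themselves, in the same order of levels. The geometry's own level yields a 44.2 kcal/mol barrier in electronic energy above the minimum at the reactant end of the path at B3LYP-D3(BJ)/def2-SVP in the gas phase. With the dispersion term left out, the calculation finds a 43.4 kcal/mol barrier in electronic energy above the minimum at the reactant end of the path at B3LYP/def2-SVP//B3LYP-D3(BJ)/def2-SVP in the gas phase. The next single point has a 44.3 kcal/mol barrier in electronic energy above the minimum at the reactant end of the path at M06-2X/def2-TZVP//B3LYP-D3(BJ)/def2-SVP in the gas phase. The last one comes out as a 41.8 kcal/mol barrier in electronic energy above the minimum at the reactant end of the path at ωB97M-V/def2-TZVP//B3LYP-D3(BJ)/def2-SVP in the gas phase.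

The reaction energies take the same order. For the closure, the geometry's own level has a 42.7 kcal/mol reaction energy in electronic energy between the minima at the two ends of the path at B3LYP-D3(BJ)/def2-SVP in the gas phase. Leaving the dispersion term aside, the result is a 41.7 kcal/mol reaction energy in electronic energy between the minima at the two ends of the path at B3LYP/def2-SVP//B3LYP-D3(BJ)/def2-SVP in the gas phase. Then comes a 39.4 kcal/mol reaction energy in electronic energy between the minima at the two ends of the path at M06-2X/def2-TZVP//B3LYP-D3(BJ)/def2-SVP in the gas phase. The series ends with a 38.2 kcal/mol reaction energy in electronic energy between the minima at the two ends of the path at ωB97M-V/def2-TZVP//B3LYP-D3(BJ)/def2-SVP in the gas phase.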